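In the diene `Br[C:2]([CH:7]=[CH2:5])=[CH2:8]` a bromine atom sits on C2, and in `Fc1ccc([C:2]([CH:7]=[CH2:5])=[CH2:8])cc1` a 4-fluorophenyl group sits on that same carbon. The partner in both reactions is the aldehyde `FC[CH:1]=[O:4]`, which carries a fluoromethyl group on C1. The bromo member reacts as `Br[C:2]([CH:7]=[CH2:5])=[CH2:8].FC[CH:1]=[O:4]>>FC[C@H:1]1[CH2:5][CH:7]=[C:2](Br)[CH2:8][O:4]1`, and the 4-fluorophenyl member reacts as `Fc1ccc([C:2]([CH:7]=[CH2:5])=[CH2:8])cc1.FC[CH:1]=[O:4]>>FC[C@@H:1]1[CH2:5][CH:7]=[C:2](c2ccc(F)cc2)[CH2:8][O:4]1`. In each, C5-C1 and C8-O4 form and a six-membered ring closes through C1, C5, C7, C2, C8 and O4. C7-C2 rises to a double bond, while C5-C7, C2-C8 and C1-O4 each drop to a single bond. C2 receives no new bond of its own. It is joined to C8, which takes up O4, and to C7, which is joined to C5, the terminus that takes up C1. The varied group therefore stands next to an atom that gains a bond, and it stays on C2 in the product ring.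

The forecaster reasoned that the diene's highest occupied orbital meeting the carbonyl's lowest unoccupied one would drive the reaction. It reasoned that a conjugating aryl ring on C2 would raise that occupied orbital and push density toward C5, though it was probably mistaken about the terminus, since such a ring pushes density mainly toward C8. The forecaster judged the ring fluorine to be remote and only mildly withdrawing. Bromine on C2 was thought to be inductively withdrawing and a weak lone-pair donor. It should lower the occupied orbital and leave the diene less nucleophilic. The forecaster expected the 4-fluorophenyl member to have the lower barrier and also guessed the size of the gap.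

Unless the sentence names something else, read every energy as electronic energy at ωB97M-V/def2-TZVP on geometries from B3LYP-D3(BJ)/def2-SVP in the gas phase and every barrier as measured from the separated molecules. The blind forecast that the 4-fluorophenyl member would have the lower barrier holds: the barrier in electronic energy above the separated molecules at ωB97M-V/def2-TZVP//B3LYP-D3(BJ)/def2-SVP in the gas phase for the 4-fluorophenyl member, 21.3 kcal/mol, is lower than that for the bromo member, 23.3 kcal/mol. As for the size of the gap, the blind forecast of 3.0 kcal/mol for the gap by which the 4-fluorophenyl member would lie below the other, both barriers taken in electronic energy above the separated molecules at ωB97M-V/def2-TZVP//B3LYP-D3(BJ)/def2-SVP in the gas phase, came out 1.0 kcal/mol too large, which counts as a hit. In the calculation, the barrier in electronic energy above the separated molecules at ωB97M-V/def2-TZVP//B3LYP-D3(BJ)/def2-SVP in the gas phase of the 4-fluorophenyl member lies 2.0 kcal/mol below that of the bromo member.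

The transition state of the bromo member is endo, its reacting atoms forming a ring of six atoms. The transition state of the 4-fluorophenyl member is endo too, with a ring of six atoms. C8-O4 forms at the carbon next to the varied group, and C5-C1 forms at the other terminus. Bond orders are Wiberg bond orders in the IAO basis, at B3LYP-D3(BJ)/def2-SVP. For these two bonds, the two members are about the same in the mean share of their change in bond order that the two forming bonds have made, the share of its change in bond order that C5-C1 has made, the share of its change in bond order that C8-O4 has made and the synchronicity, all at the transition state. On the position along the path, the transition state is central in both members. The step ends at the product ring, and the reaction energy in electronic energy between the separate, relaxed molecules of the two sides at ωB97M-V/def2-TZVP//B3LYP-D3(BJ)/def2-SVP in the gas phase for the bromo member, -30.9 kcal/mol, and that for the 4-fluorophenyl member, -30.9 kcal/mol, are about the same. For the same geometries, the barrier in electronic energy above the separated molecules at B3LYP-D3(BJ)/def2-SVP in the gas phase for the bromo member, 17.0 kcal/mol, is higher than that for the 4-fluorophenyl member, 14.7 kcal/mol.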